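`CO[c:7]1[cH:8][cH:9]oc(=O)[cH:3]1.C[C:5]#[C:2]C(F)(F)F`

One group differs between the two reactions: the group on C2 of the alkyne, which is trifluoromethyl in `C[C:5]#[C:2]C(F)(F)F` and methoxy in `CO[C:2]#[C:5]C`. C5 carries a methyl group in both alkynes, and both meet the same ring, `CO[c:7]1[cH:8][cH:9]oc(=O)[cH:3]1`. For the trifluoromethyl member the reaction as drawn is `CO[c:7]1[cH:8][cH:9]oc(=O)[cH:3]1.C[C:5]#[C:2]C(F)(F)F>>CO[C:7]1=[CH:8][C@H:9]2OC(=O)[C@@H:3]1[C:5](C)=[C:2]2C(F)(F)F`.

Two bonds form, C3-C5 and C9-C2. C2 is one of the atoms that take a new bond, and the changed group sits directly on it. The triple bond C5-C2 ends as a double bond. In the ring, C3-C7 drops to a single bond, C8-C9 drops to a single bond as well, and C7-C8 rises to a double bond.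

Two questions stand open. How high is the barrier with each group on C2? And how far has each new bond come at the transition state?

The barrier comes before the bonds. Barriers are counted from the separated molecules; unless something else is named they are given in electronic energy, in the gas phase, at ωB97M-V/def2-TZVP//B3LYP-D3(BJ)/def2-SVP. In the calculation, from the methoxy member to the trifluoromethyl member the barrier in electronic energy above the separated molecules at ωB97M-V/def2-TZVP//B3LYP-D3(BJ)/def2-SVP in the gas phase goes down by 3.0 kcal/mol, from 26.4 kcal/mol to 23.4 kcal/mol.

Now to the transition state of each member, read bond by bond. The bond orders are of Wiberg's kind, in the IAO basis, at B3LYP-D3(BJ)/def2-SVP.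

The changed group stands on C2, and C2 is one end of C9-C2. How far has this bond come in each member? The share of its change in bond order that C9-C2 has made at the transition state of the methoxy member, 46%, is larger than that at the transition state of the trifluoromethyl member, 36%.

C3-C5 joins the ring to the alkyne carbon with the methyl group, one atom away from the change. How far has it come? The share of its change in bond order that C3-C5 has made at the transition state of the trifluoromethyl member, 30%, is larger than that at the transition state of the methoxy member, 23%.

Which new bond stands further on within the methoxy member? At the transition state of the methoxy member, C9-C2 is further along than C3-C5.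

How evenly do the two new bonds change? The synchronicity at the transition state of the trifluoromethyl member, 0.92, is larger than that at the transition state of the methoxy member, 0.67. And how far have they come on average? The mean share of their change in bond order that the two forming bonds have made at the transition state of the methoxy member, 34%, and that at the transition state of the trifluoromethyl member, 33%, are about the same. For the position on the path, the transition state is early in both members.

Where does each step end? The trifluoromethyl member closes to `COC1=C[C@H]2OC(=O)[C@@H]1C(C)=C2C(F)(F)F`, and the methoxy member closes to `COC1=C[C@@H]2OC(=O)[C@H]1C(C)=C2OC`. The reaction energy in electronic energy between the separate, relaxed molecules of the two sides at ωB97M-V/def2-TZVP//B3LYP-D3(BJ)/def2-SVP in the gas phase for the trifluoromethyl member, -39.7 kcal/mol, is higher than that for the methoxy member, -42.6 kcal/mol.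

How do the two barriers stand at the level of the geometries? The barrier in electronic energy above the separated molecules at B3LYP-D3(BJ)/def2-SVP in the gas phase for the methoxy member, 22.0 kcal/mol, is higher than that for the trifluoromethyl member, 18.8 kcal/mol.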